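In `C[Si:2](C)(C)[N:3]1C[C@H](C=O)[C:4]1=[O:9]` a trimethylsilyl group is bonded through Si2 to the ring nitrogen N3, and N3 is also bonded to the carbonyl carbon C4, which carries the oxygen O9. Next to C4 stands a ring carbon bearing a hydrogen and a formyl group, and a methylene carbon links that carbon back to N3. The ring has four members. The nitrogen holds no hydrogen: its three bonds go to silicon, to the methylene carbon and to the carbonyl carbon. The nitrogen and the oxygen are thus both attached to one carbon, and silicon is attached to the nitrogen alone. The step is drawn as `C[Si:2](C)(C)[N:3]1C[C@H](C=O)[C:4]1=[O:9]>>C[Si:2](C)(C)[O:9][C:4]1=[N:3]C[C@@H]1C=O`. Across the arrow, the Si2-O9 bond forms and the Si2-N3 bond breaks. In the same step N3-C4 rises to a double bond and C4-O9 drops to a single bond. C4 stays bonded to N3, to O9 and to the formyl-bearing ring carbon on both sides of the arrow. One atom changes its partner: silicon, which leaves nitrogen for oxygen. The ring remains four-membered in the product, now with a carbon-nitrogen double bond in it and a trimethylsilyloxy group on the ring carbon that was the carbonyl carbon. The formyl group, the methylene carbon and the three methyl groups on silicon keep all their bonds. The stereocentre carrying the formyl group keeps its configuration; the altered chirality mark in the two strings comes from the order in which the ring atoms are written. Neither side carries a formal charge, and both sides hold the same atoms, so the step is an isomerisation. How high is the saddle point between these two structures? Each number in a solvent rests on single points at the gas-phase geometries, in electronic energy at B3LYP-D3(BJ)/def2-SVP, and is set against the gas phase; the barrier is counted from the minimum at the reactant end of the path; up to 0.5 kcal/mol counts as about the same. For this step the calculation finds a barrier of 40.8 kcal/mol in the gas phase. The conductor-like model raises the barrier by 1.6 kcal/mol in acetonitrile and raises it by 0.9 kcal/mol in toluene. SMD raises the barrier by 1.1 kcal/mol in acetonitrile and raises it by 0.9 kcal/mol in toluene. For each solvent the two continuum models, the conductor-like one and SMD, give barriers within 0.5 kcal/mol of each other. Charges are IAO charges. The labelled atoms are the silicon Si2, the ring nitrogen N3, the ring carbon C4 and the oxygen O9: the Si2-O9 bond forms, the Si2-N3 bond breaks, N3-C4 rises to a double bond and C4-O9 drops to a single bond. At the transition state the labelled atoms bear about as much charge, signs aside, as at the reactant end of the path. Take 100 steps computed alike whose labelled atoms bear about as much charge, signs aside, at the transition state: acetonitrile in the conductor-like model lowers the barrier in 48 of them, leaves it about the same in 35 and raises it in 17; this step is among the 17 with the higher barrier; in SMD acetonitrile raises this step's barrier.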